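Here is a case with one pair of starting structures and two ways forward. You have the azide `Fc1c(F)c(F)c([N:8]=[N+:4]=[N-:1])c(F)c1F` and the ring partner `C1C[CH:7]=[CH:3]O1`. Read the labels with me. N8 carries the aromatic ring with its five fluorines, N4 is the middle nitrogen and N1 is the terminal one. The partner is a five-membered ring with one oxygen and one carbon-carbon double bond, C3 to C7. C3 is bonded to the ring oxygen; C7 is bonded to a methylene carbon.

What has to happen? The two ends of the azide, N8 and N1, must each take one end of that double bond, and there are two ways to pair them. Path 1 is drawn as `Fc1c(F)c(F)c([N:8]=[N+:4]=[N-:1])c(F)c1F.C1C[CH:7]=[CH:3]O1>>Fc1c(F)c(F)c([N:8]2[N:4]=[N:1][C@@H:3]3OCC[C@H:7]23)c(F)c1F`. Here N8-C7 forms and N1-C3 forms. Path 2 is drawn as `Fc1c(F)c(F)c([N:8]=[N+:4]=[N-:1])c(F)c1F.C1C[CH:7]=[CH:3]O1>>Fc1c(F)c(F)c([N:8]2[N:4]=[N:1][C@H:7]3CCO[C@@H:3]23)c(F)c1F`. Here N8-C3 forms and N1-C7 forms. Look at what the two products share: each has a new five-membered ring holding N8, N4, N1, C3 and C7, the aromatic ring stays on N8, and C7-C3 drops to a single bond, as does N8-N4. What differs is the partner of N8: on path 1 it is C7, on path 2 it is C3, the carbon bonded to the ring oxygen.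

Two questions stand open. How far has each new bond come when the system reaches its transition state? And how high is each barrier?

Take the bonds to begin with, and fix the yardstick: the bond orders are of Wiberg's kind, in the IAO basis and the charges are IAO charges, at B3LYP-D3(BJ)/def2-SVP. On path 1 the reacting atoms form a ring of five atoms at the transition state. How far have the two new bonds got there? N8-C7 has made 31% of its change in bond order at the transition state of path 1, and N1-C3 has made 35% of its change in bond order. Path 2 has a ring of five reacting atoms at its transition state too. Put the question again for its two new bonds. N8-C3 has made 20% of its change in bond order at the transition state of path 2, and N1-C7 has made 38% of its change in bond order. Where do these saddle points stand along their paths? The transition state is early in both paths. On path 2 you can also set the two new bonds side by side: N1-C7 is further along than N8-C3 at the transition state of path 2.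

Now the heights. The level is ωB97M-V/def2-TZVP//B3LYP-D3(BJ)/def2-SVP in the gas phase, the energies are given in electronic energy and a barrier is counted from the separated molecules, unless something else is named. Put the two transition states next to each other, and going from path 1 to path 2 lowers the barrier in electronic energy above the separated molecules at ωB97M-V/def2-TZVP//B3LYP-D3(BJ)/def2-SVP in the gas phase by 4.8 kcal/mol, from 17.8 kcal/mol to 13.0 kcal/mol. Path 2 is favoured over path 1, of the paths computed.

What sets the two transition states apart? Go through the reacting atoms one at a time. At N8, the atom with the aromatic ring, the charge on N8 at the transition state of path 2, -0.24 e, is more negative than that at the transition state of path 1, -0.20 e. Turn to the other end of the azide: at N1, the charge on N1 at the transition state of path 1, -0.15 e, and that at the transition state of path 2, -0.15 e, are about the same. The two carbons come next. Path 1 shows -0.15 e on C7 at the transition state of path 1 and 0.06 e on C3. Path 2 shows 0.12 e on C3 at the transition state of path 2 and -0.19 e on C7.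

What about the products themselves? The reaction energy in electronic energy between the separate, relaxed molecules of the two sides at ωB97M-V/def2-TZVP//B3LYP-D3(BJ)/def2-SVP in the gas phase on path 2, -38.2 kcal/mol, is lower than that on path 1, -34.3 kcal/mol. Last, the method used to optimise the structures gives a pair of barriers of its own, and the barrier in electronic energy above the separated molecules at B3LYP-D3(BJ)/def2-SVP in the gas phase on path 1, 11.1 kcal/mol, is higher than that on path 2, 6.1 kcal/mol.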